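The forecaster could see the two structures and the bonds that change. It could see no energy and no length. I start from the same place, with the drawing alone.

The step is drawn as `FC(F)(F)O/[CH:8]=[CH:9]/[CH2:6][B:7]1OCCO1>>FC(F)(F)O[C@H:8]([CH:9]=[CH2:6])[B:7]1OCCO1`.

The step drawn here, read from left to right, is a 1,3-borotropic shift of an allylboron compound.

I read the left side. C8 carries the trifluoromethoxy group through its oxygen and is double-bonded to C9. C9 is joined to the methylene carbon C6, and C6 holds B7. Now I read the right side. B7 sits on C8, C8 keeps its oxygen, and C9 and C6 share the double bond. So boron starts at one end of a three-carbon chain and finishes at the other. B7-C8 forms and B7-C6 breaks. C6-C9 rises to a double bond, and C9-C8 drops to a single bond. The ring on boron has five members, two of them oxygen. It looks the same on both sides.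

Now the forecast, beginning with the height of the climb. The forecaster pictured one cyclic passage through a four-center arrangement of B7, C6, C9 and C8. The forecaster reasoned that both ring oxygens would donate into the empty orbital on boron. It thought that this would leave boron a weak acceptor and raise the barrier. It expected the oxygen on C8 to offset part of that, though the trifluoromethyl group should make it a poor donor. The forecaster judged that these two effects would fix the barrier at one figure.

Geometry comes next. The forecaster expected a nearly symmetric transition state with both boron-carbon bonds long. It reasoned that the oxygen on C8 would make that carbon the better site for positive charge. It expected the bond to C8 to be slightly longer than the bond to C6. The forecaster concluded that the transition state would lie midway and be central.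

I turn to the calculation. Energies are given in free energy (harmonic, 1 atm) at ωB97M-V/def2-TZVP//B3LYP-D3(BJ)/def2-SVP in the gas phase, unless something else is named, and a barrier is counted from the minimum at the reactant end of the path.

I take the whole step before the climb. Between its two ends the calculation has a reaction energy in free energy (harmonic, 1 atm) between the minima at the two ends of the path at ωB97M-V/def2-TZVP//B3LYP-D3(BJ)/def2-SVP in the gas phase that comes to 5.7 kcal/mol.

For the climb itself there is a barrier in free energy (harmonic, 1 atm) above the minimum at the reactant end of the path at ωB97M-V/def2-TZVP//B3LYP-D3(BJ)/def2-SVP in the gas phase that comes to 46.7 kcal/mol.

The blind forecast of 31.0 kcal/mol for the barrier in free energy (harmonic, 1 atm) above the minimum at the reactant end of the path at ωB97M-V/def2-TZVP//B3LYP-D3(BJ)/def2-SVP in the gas phase lies 15.7 kcal/mol under the calculated value.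

I go bond by bond, beginning with the bond that forms. The optimised saddle point has B7-C8 measuring 1.83 Å at the transition state.

The forecast of 2.25 Å for B7-C8 is 0.42 Å longer than the calculated value.

The bond then settles, with B7-C8 measuring 1.59 Å at the product end of the path.

Now the bond that breaks. The path opens with B7-C6 measuring 1.57 Å at the reactant end of the path. The saddle point carries B7-C6 measuring 1.90 Å at the transition state.

The forecast of 2.20 Å for B7-C6 is 0.30 Å longer than the calculated value. The guess that B7-C8 would be slightly longer than B7-C6 does not hold: at the transition state B7-C8 is the shorter of the two.

Lengths are done, and I need one convention for what comes next. By bond order is meant the Wiberg bond order in the IAO basis, by charge the IAO charge, at B3LYP-D3(BJ)/def2-SVP.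

I look at two atoms, each beside its own start. Boron goes from a charge of 0.50 e on B7 at the reactant end of the path to a charge of 0.48 e on B7 at the transition state. The methylene carbon goes from a charge of -0.40 e on C6 at the reactant end of the path to a charge of -0.35 e on C6 at the transition state.

How far have the bonds come? The two bonds to boron show a bond order of 0.51 for B7-C8 and a bond order of 0.46 for B7-C6. The carbon chain shows a bond order of 1.32 for C6-C9 and a bond order of 1.22 for C9-C8.

B7-C8 stands at 55% of its change in bond order, and B7-C6 stands at 53% of its change in bond order. On average the two forming and breaking bonds stand at 54% of their change in bond order. At the transition state, B7-C8 and B7-C6 are about equally far along. In the calculation, the path has a single stage.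

That leaves the look of the saddle point. The blind forecast that the transition state would be central holds: the transition state is central.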